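In `COC(=O)[CH:4]=[N+:8]=[N-:7].c1ccc(C[C:1]#[CH:3])nc1>>COC(=O)[C@@H:4]1[N:8]=[N:7][CH:3]=[C:1]1Cc1ccccn1`, C4 carries the ester group and one hydrogen and is bonded to N8, which stands between C4 and N7. The diazo unit bears formal charges, plus on N8 and minus on N7. C3 is the alkyne end with its hydrogen, and C1 carries the methylene group that links the alkyne to a pyridine ring. The step drawn here, read from left to right, is a 1,3-dipolar cycloaddition of a diazo compound to an alkyne. Partner A is `COC(=O)[CH:4]=[N+:8]=[N-:7]`, which bears C4, N7 and N8, and partner B is `[CH:3]#[C:1]Cc1ccccn1`, which bears C1 and C3. C4 and N7 are the two termini of the three-atom unit, and each meets one atom of the alkyne. Two bonds form, C4-C1 and N7-C3, and they close a ring of five atoms. C4-N8 drops to a single bond, and C1-C3 drops to a double bond.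

How long are the two new bonds at the saddle point, and how far has each come? In which direction does charge pass between the partners? What does it cost to bend each partner into shape, and how high is the barrier?

The optimised transition state has C4-C1 at 2.22 Å and N7-C3 at 2.22 Å at the transition state and a single imaginary frequency of 501i cm-1. The carbonyl group on C4 is s-trans in this structure. The path ends with a C4-C1 distance of 1.49 Å at the product end of the path and an N7-C3 distance of 1.42 Å. By bond order is meant the Wiberg bond order in the IAO basis, by charge the IAO charge, at B3LYP-D3(BJ)/def2-SVP. In these terms the transition state shows C4-C1 with a bond order of 0.31 at the transition state and N7-C3 with a bond order of 0.31. On average the two forming bonds stand at 29% of their change in bond order, and the transition state is early. Inside the partners, the transition state has C4-N8 with a bond order of 1.25 at the transition state, C1-C3 with a bond order of 2.52 and N8-N7 with a bond order of 2.29. The path runs in one stage, with a synchronicity of 0.96 at the transition state. On the question of charge, partner A has given up 0.04 e of charge at the transition state, and partner B has taken up 0.04 e of charge at the transition state.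

For the energies, the level is ωB97M-V/def2-TZVP//B3LYP-D3(BJ)/def2-SVP in the gas phase, the energies are given in electronic energy and a barrier is counted from the separated molecules, unless something else is named. The calculation gives a barrier of 19.9 kcal/mol at ωB97M-V/def2-TZVP//B3LYP-D3(BJ)/def2-SVP in the gas phase, in electronic energy, above the separated molecules. As for the cost of bending, the electronic distortion energy of partner B at B3LYP-D3(BJ)/def2-SVP in the gas phase, 13.2 kcal/mol, is smaller than that of partner A, 22.0 kcal/mol. The 22.0 kcal/mol of electronic energy to distort partner A, the 13.2 kcal/mol of electronic energy to distort partner B and the electronic interaction energy of -21.4 kcal/mol between them add up to the barrier of 13.8 kcal/mol in electronic energy above the separated molecules at B3LYP-D3(BJ)/def2-SVP in the gas phase. The step ends with a -50.0 kcal/mol reaction energy at ωB97M-V/def2-TZVP//B3LYP-D3(BJ)/def2-SVP in the gas phase, in electronic energy, between the separate, relaxed molecules of the two sides.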